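Two bonds have to be made in `C[C:7](Cl)=[C:8]=O.BrC=[C:2]=[O:6]>>C[C@:7]1(Cl)[C:8](=O)[O:6]/[C:2]1=C\Br`: C7-C2 forms and C8-O6 forms. Nothing has to be broken outright. C7-C8 drops to a single bond, and C2-O6 drops to a single bond.

Start with the structures. On the left stand two ketenes. `C[C:7](Cl)=[C:8]=O` carries a methyl group and a chlorine on C7, C7 is double-bonded to C8, and C8 is double-bonded to its oxygen. `[O:6]=[C:2]=CBr` is a ketene too: its end carbon carries a bromine and a hydrogen, that carbon is double-bonded to C2, and C2 is double-bonded to O6.

The two molecules do not give up the same kind of double bond. In the chlorine-bearing ketene the carbon-carbon double bond gives way, and the carbon-oxygen double bond stays on as the carbonyl group of the product. In the bromine-bearing ketene it is the other way round: the carbon-oxygen double bond gives way, and the carbon-carbon double bond stays, now outside the ring with the bromine on its outer end.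

Follow the atoms round `C[C@:7]1(Cl)[C:8](=O)[O:6]/[C:2]1=C\Br`: C7 is bonded to C2, C2 to O6, O6 to C8, and C8 back to C7, a four-membered ring. The carbonyl on C8 and the ring oxygen O6 make up an ester group within that ring. C7 ends up with four different groups, methyl, chlorine, C8 and C2, so it is a stereocentre in the product as drawn. Each new bond joins one ketene to the other: C7-C2 links the substituted end of the one to the carbonyl carbon of the other, and C8-O6 links the carbonyl carbon of the one to the oxygen of the other. How high is the pass on the way to this ring?

Energies are electronic, at B3LYP-D3(BJ)/def2-SVP; the barrier is counted from the complex of the two partners; each number in a solvent rests on single points at the gas-phase geometries and is set against the gas phase; 0.5 kcal/mol or less counts as about the same. The step runs from the pair of ketenes to the four-membered ring. For this closure the calculation finds a barrier of 15.8 kcal/mol in the gas phase. C7 and C2 are the carbons that meet in the new carbon-carbon bond. Acetonitrile lowers the barrier by 6.2 kcal/mol in the conductor-like model and lowers it by 5.7 kcal/mol in SMD. C8 and O6 are the atoms that meet in the new carbon-oxygen bond. Toluene lowers the barrier by 3.2 kcal/mol in the conductor-like model and lowers it by 2.5 kcal/mol in SMD. The bromine stays on its carbon throughout, and the chlorine stays on C7. Acetonitrile leaves the barrier 3.0 kcal/mol below where toluene leaves it, both in the conductor-like model. Charges are IAO charges. The labelled atoms are, as drawn, C7 and C8 of the chlorine-bearing ketene and C2 and O6 of the bromine-bearing ketene: at them C7-C2 forms, C8-O6 forms, C7-C8 drops to a single bond and C2-O6 drops to a single bond. Signs aside, the labelled atoms bear about as much charge at the transition state as at the reactant end of the path. Of every 100 steps computed alike whose labelled atoms bear about as much charge, signs aside, at the transition state, acetonitrile in the conductor-like model lowers the barrier in 51, leaves it about the same in 33 and raises it in 16: this step is one of the 51 with the lower barrier; in SMD acetonitrile lowers this step's barrier.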